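Start with the groups on the reacting atoms, in the reaction as drawn: `CC(C)(c1ccc(Br)cc1)[S@H+:6][SiH2-:3]>>CC(C)(c1ccc(Br)cc1)[S:6][SiH3:3]`. As drawn, from left to right, this step is a shift of a hydrogen from sulfur to silicon in the Lewis adduct of a silylene with a single thiol molecule, the second half of the insertion into the S-H bond, computed in the gas phase.

What does S6 carry? It has three neighbours: H6, Si3 and a carbon with no hydrogen of its own. That carbon bears two methyl groups and a benzene ring, and the ring has a bromine on the carbon opposite the point of attachment. S6 has the formal positive charge. And Si3? Beside S6 it holds two hydrogens, and it has the formal negative charge. The two opposite charges therefore stand on directly bonded atoms. Which bonds must change? H6 is the atom that shifts, from sulfur to silicon: the S6-H6 bond breaks and the Si3-H6 bond forms. What is new in the product? Si3 now bears three hydrogens, S6 bears none, and neither atom has a formal charge. How high is the barrier to this shift?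

Gas phase, electronic energies, barriers from the reactant at its lowest located minimum; the geometries come from B3LYP-D3(BJ)/def2-SVP. Between B3LYP/def2-SVP and B3LYP-D3(BJ)/def2-SVP this step's barrier moves by -1.0 kcal/mol: from 18.7 kcal/mol to 17.7 kcal/mol. The median move among 141 steps of its class computed alike is +0.7 kcal/mol; the middle eight tenths reach from -0.7 kcal/mol to +2.0 kcal/mol: this step lies under the lower end of that span. A median move of +0.7 kcal/mol is less than the scatter around it: the allowance counts for more than the median; take what B3LYP/def2-SVP gives for the barrier of a next step computed alike, add the class's median, and the result estimates the B3LYP-D3(BJ)/def2-SVP barrier within an allowance of 1.4 kcal/mol: among the steps counted the allowance covered eight of ten or more. If nothing is added, this step's barrier at B3LYP/def2-SVP is 1.0 kcal/mol off the one at B3LYP-D3(BJ)/def2-SVP; counting the median in, the sum is 19.4 kcal/mol, the distance 1.7 kcal/mol: outside the allowance; here the barrier at B3LYP/def2-SVP taken as it is lies nearer than the sum. This step belongs to the 141 steps counted.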